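I start from the drawing, `C[CH:7]([O:8][N:1]=O)[NH2:5]`. C7 carries a methyl group, a hydrogen, the amino nitrogen N5 and the oxygen O8. O8 is bonded on to N1, and N1 carries a terminal oxygen by a double bond. The products are `C[CH:7]=[O:8]` and `O=[N:1][NH2:5]`. I read off the changes. N5-N1 forms. C7-N5 breaks. O8-N1 breaks. C7-O8 rises to a double bond. The four reacting atoms, N5, C7, O8 and N1, close a ring of four in the transition state. The nitroso group moves from oxygen to nitrogen, and the carbon is left as a carbonyl.

What would one expect from the structures alone? The forecaster reasoned that N5 attacks N1 with its lone pair. It reasoned that N1 cannot hold both partners, so O8-N1 should give way before C7-N5. The forecaster thought that C7-N5 must wait until the carbonyl develops. It therefore expected one transition state with a path in two stages. The forecaster judged that the transition state should be central, since the leading changes would be partly done and the trailing one would still lie ahead. On the height, the forecaster argued that the four-membered ring should cost energy, and that the pairing of amine and nitroso nitrogen and the coming carbonyl should give some of it back.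

Now I walk the path. I fix my conventions before any number: the level is B3LYP-D3(BJ)/def2-SVP in the gas phase and the energies are given in electronic energy, unless something else is named; a barrier is counted from the minimum at the reactant end of the path. Also, bond orders are Wiberg bond orders in the IAO basis.

I stop in the middle of the stretch and look at the three bonds of the ring that form or break. The calculation gives a clear snapshot: 50% into the stretch of the path in which the bonds change, the electronic energy at B3LYP-D3(BJ)/def2-SVP in the gas phase stands at 27.6 kcal/mol above the minimum at the reactant end of the path; N5-N1 is 1.93 Å long (bond order 0.47), C7-N5 is 1.52 Å long (0.89), O8-N1 is 2.07 Å long (0.44).

Next I ask where the top is. According to the calculation, the transition state comes at 65% of the stretch of the path in which the bonds change. The climb comes out as a barrier of 35.6 kcal/mol in electronic energy above the minimum at the reactant end of the path at B3LYP-D3(BJ)/def2-SVP in the gas phase. A single-point check on the same geometry gives a barrier of 41.4 kcal/mol in electronic energy above the minimum at the reactant end of the path at ωB97M-V/def2-TZVP//B3LYP-D3(BJ)/def2-SVP in the gas phase. On the height, the blind forecast of 33.0 kcal/mol for the barrier in electronic energy above the minimum at the reactant end of the path at B3LYP-D3(BJ)/def2-SVP in the gas phase came out 2.6 kcal/mol too low.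

How does the ring look at the top? The calculation says that at the transition state, O8-N1 is further along than N5-N1, and at the transition state, O8-N1 is further along than C7-N5. On the position of the saddle point: the blind forecast that the transition state would be central holds: judged by how far the bond changes have come, the transition state is central.

Then the sequence over the whole path. For the two bonds at N5 the calculation finds that along the path N5-N1 and C7-N5 change together. On the two breaking bonds: the blind forecast that O8-N1 would change before C7-N5 along the path has the numbers leaning for it: they put O8-N1 ahead, though not by enough on every measure for a firm call. On the shape of the path: the forecast that the path would run in two stages does not hold: along the path the bonds change in one stage.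

I finish at the product end and check that the two fragments are really apart. By the calculation, 100% into the stretch of the path in which the bonds change, the electronic energy at B3LYP-D3(BJ)/def2-SVP in the gas phase stands at 7.0 kcal/mol above the minimum at the reactant end of the path; N5-N1 is 1.36 Å long (bond order 1.21), C7-N5 is 2.44 Å long (0.05), O8-N1 is 2.60 Å long (0.01).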